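In `O=[N+]([O-])/[CH:3]=[CH:5]/[CH:4]=[CH2:1].CC(=O)/[CH:9]=[CH:8]/C(F)(F)F>>CC(=O)[C@H:9]1[CH2:1][CH:4]=[CH:5][C@@H:3]([N+](=O)[O-])[C@@H:8]1C(F)(F)F`, a nitro group sits on C3, and C3 is one end of an open-chain diene; the other end, C1, is a methylene carbon with no substituent. The inner carbons of that diene, C5 and C4, each bear one hydrogen, and the single bond C4-C5 joins its two double bonds, C5-C3 and C1-C4. The second molecule is a ketone that carries a trifluoromethyl group on its alkene: the acetyl group stands on C9, the trifluoromethyl group on C8, and C9-C8 is the double bond between them, with one hydrogen on each of its carbons. The transition state taken here is endo, with the acetyl group as the reference group, and s-cis at the carbonyl group on C9; its reacting atoms form a ring of six atoms. The ends of the diene add across the alkene: C1-C9 forms at one pair of carbons and C3-C8 forms at the other, two new bonds in the same step. C9-C8 drops to a single bond, C1-C4 and C5-C3 drop to single bonds as well, and C4-C5 rises to a double bond. The new ring of the product holds six carbon atoms; C3, C8 and C9 are its three stereocentres, and C1 is now a ring methylene.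

This reaction's class has a card (a summary in numbers, counted over reactions of one class), which rests on 38 reactions of our own computing; each is, as drawn, a Diels-Alder reaction; all of them pair a 1-substituted open-chain diene with an (E)-1,2-disubstituted alkene; where a reaction has more than one path, the card counts the one that puts the dienophile's carbonyl, cyano or nitro group on its double bond endo (under the diene, towards its two inner carbons) and places the carbon that bears it 1,3 to the diene's substituted carbon on the new ring; in all they have 12 to 16 non-hydrogen atoms. Measured from the separated molecules, every barrier here is an electronic energy at ωB97M-V/def2-TZVP//B3LYP-D3(BJ)/def2-SVP in the gas phase. With 18.3 kcal/mol as their median, eight of ten of the card's barriers fall between 15.3 kcal/mol and 22.7 kcal/mol. Estimating each member by the median of all the others gives a mean absolute error of 2.2 kcal/mol, and 53% of the members come out within two kcal/mol. Made without this reaction, the estimate is 18.4 kcal/mol. This reaction's barrier from the calculation itself is 16.6 kcal/mol. Of the card's barriers eight in ten fill a range, and this one lies inside it. The estimate missed by 1.8 kcal/mol, too high; that is about as large as the card's mean error of 2.2 kcal/mol. For the two forming bonds the card keeps two counts: one of the shorter and one of the longer in each reaction; at the saddle point, the shorter forming bond (C3-C8 here): between 2.13 Å and 2.23 Å in eight of ten of the card's reactions, 2.20 Å by the card's estimate, 2.20 Å in the calculation; the longer forming bond (C1-C9 here): between 2.23 Å and 2.36 Å in eight of ten of the card's reactions, 2.30 Å by the card's estimate, 2.33 Å in the calculation.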